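`C[C:3](=[C:4](\N)O)/[C:2](N)=[CH:7]\C`

Take the ring of four reacting atoms, C2, C3, C4 and C7, and find them in the reaction as drawn: `C[C:3](=[C:4](\N)O)/[C:2](N)=[CH:7]\C>>C[C:3]1=[C:2](N)[CH:7](C)[C:4]1(N)O`. On the left, you see these four carbons as an open chain. C7 carries a methyl group and one hydrogen, and it is double-bonded to C2. C2 carries an amino group and is joined by a single bond to C3. C3 carries a methyl group and is double-bonded to C4, and C4 carries an amino group and a hydroxyl group.

Now look at the right-hand side. The drawn molecule there contains a four-membered carbon ring, and every substituent has stayed on its carbon. What must change? C4-C7 forms, and this new bond joins the two ends of the chain. C4-C3 drops to a single bond, C2-C3 rises to a double bond, and C2-C7 drops to a single bond. Count them and you have one bond that forms, none that breaks, and three that change their order.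

That leaves you with several open questions. How high is the pass between the open chain and the ring? Where along the path does the transition state lie? At what point is the new bond C4-C7 at its midpoint? Does the path run in one stage or in several? And where does the ring stand in energy against the open chain?

You need two conventions in place ahead of any number. Barriers are counted from the minimum at the reactant end of the path; unless something else is named they are given in electronic energy, in the gas phase, at B3LYP-D3(BJ)/def2-SVP. Likewise, by bond order is meant the Wiberg bond order in the IAO basis, by charge the IAO charge.

Let us walk the path. Take the pair C4 and C7, the two atoms with a new bond to make, and see where they stand. 2% into the stretch of the path in which the bonds change, the electronic energy at B3LYP-D3(BJ)/def2-SVP in the gas phase stands at 27.1 kcal/mol above the minimum at the reactant end of the path; C4-C7 is 2.74 Å long (bond order 0.09).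

Now keep your eye on the same pair and go on to the pass itself. Where is it? The transition state comes at 52% of the stretch of the path in which the bonds change, and judged by how far the bond changes have come, the transition state is central. How high is it? The climb comes out as a barrier in electronic energy above the minimum at the reactant end of the path at B3LYP-D3(BJ)/def2-SVP in the gas phase that comes to 40.7 kcal/mol. Right beside it stands a barrier in electronic energy above the minimum at the reactant end of the path at ωB97M-V/def2-TZVP//B3LYP-D3(BJ)/def2-SVP in the gas phase that comes to 42.4 kcal/mol.

What about the new bond, and where does it reach its midpoint? C4-C7 is half changed at 58% of the stretch of the path in which the bonds change. And how many stages does the path have? The path runs in one stage.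

Next, go to the other limit of that stretch and look at C4 and C7 once more. 100% into the stretch of the path in which the bonds change, the electronic energy at B3LYP-D3(BJ)/def2-SVP in the gas phase stands at 23.0 kcal/mol above the minimum at the reactant end of the path; C4-C7 is 1.69 Å long (bond order 0.85). The point at 100% of that stretch is not the path's end: its energy stands 9.7 kcal/mol above the minimum at the product end of the path. The calculation gives a 13.3 kcal/mol reaction energy in electronic energy between the minima at the two ends of the path at B3LYP-D3(BJ)/def2-SVP in the gas phase.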